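`Cl[C:8]#[N+:5][N-:6]c1ccccc1.CO[CH:9]=[CH2:4]`

Start with the bonds to be made, C8-C4 and N6-C9, and find them in the drawing: `Cl[C:8]#[N+:5][N-:6]c1ccccc1.CO[CH:9]=[CH2:4]>>CO[C@@H:9]1[N:6](c2ccccc2)[N:5]=[C:8](Cl)[CH2:4]1`. The step drawn here, read from left to right, is a 1,3-dipolar cycloaddition of a nitrile imine to an alkene.

What do you have on the left? Two molecules. One is `Cl[C:8]#[N+:5][N-:6]c1ccccc1`, the nitrile imine: a chain of C8, N5 and N6, with a triple bond C8-N5, a formal plus charge on N5 and a formal minus charge on N6. It carries chlorine on C8 and a phenyl group on N6. The other is `[CH2:4]=[CH:9]OC`, methyl vinyl ether, whose double bond C4-C9 has a methoxy group on C9 and a methylene end at C4. And on the right? One molecule, `CO[C@H:9]1[CH2:4][C:8](Cl)=[N:5][N:6]1c1ccccc1`, with a five-membered ring of C9, N6, N5, C8 and C4. Which ends have paired up? The chlorine-bearing carbon is now bonded to the methylene end, and the phenyl-bearing nitrogen to the methoxy-bearing carbon. What is gone? Here C4-C9 drops to a single bond, and C8-N5, drawn triple on the left, is drawn double on the right. The formal charges on N5 and N6 are gone as well. The drawing gives C9 in the product a defined configuration.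

For both reaction energies the reactant side's energy is taken off the product side's: a difference between the separate, relaxed molecules of the two sides; throughout this class two molecules become one; everything here is at B3LYP-D3(BJ)/def2-SVP in the gas phase, the geometries and harmonic frequencies too; 298.15 K, every species an ideal gas at 1 atm. This step has an electronic reaction energy of -71.5 kcal/mol; in free energy it stands at -53.5 kcal/mol: a correction of +18.0 kcal/mol. By itself the entropy term is +14.6 kcal/mol: of two molecules' translation and rotation only one molecule's is left in the product; beside the entropy term stands +3.4 kcal/mol of zero-point energy and thermal enthalpy. For the 22,021 computed steps of whatever class in which two molecules become one, the largest with 28 non-hydrogen atoms, the median correction is +18.1 kcal/mol, four in five from +16.1 kcal/mol to +19.7 kcal/mol; for a similar step of a class not counted here: add 18.1 kcal/mol to its electronic reaction energy; margin 2.0 kcal/mol. That count is mostly of cycloadditions, though, and a whole class of any kind can lie outside its margin, often at about 15 kcal/mol. Among 324 counted steps of this class the median correction is +19.0 kcal/mol; +18.1 kcal/mol to +20.4 kcal/mol holds four in five; this step's own correction lies under that range. On a further step of the class the estimate of the reaction energy in free energy is its electronic reaction energy plus 19.0 kcal/mol, give or take 1.4 kcal/mol (how far that range reaches from its median); the two margins come from how far the corrections scatter; the error of the level itself is in neither. Worked on this step, the rule by the count of molecules gives -53.4 kcal/mol; computed: -53.5 kcal/mol; 0.1 kcal/mol apart, inside the count's margin of 2.0 kcal/mol. Worked with the class's median, -71.5 kcal/mol plus 19.0 kcal/mol comes to -52.5 kcal/mol, 1.0 kcal/mol from the computed -53.5 kcal/mol, inside the class's margin of 1.4 kcal/mol; the nearer estimate is the coarser one; a step beyond the end of the class's range that lies nearer the median can still lie inside the class's margin, which is that range's longer side.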